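`[CH:3]#[N+:8][S-:1].FC(F)(F)/[N:2]=[CH:4]/c1ccccc1`

One group changes, and only one: N2 carries trifluoromethyl in one member and cyanomethyl in the other. I write out the trifluoromethyl reaction: `[CH:3]#[N+:8][S-:1].FC(F)(F)/[N:2]=[CH:4]/c1ccccc1>>FC(F)(F)[N:2]1[CH:3]=[N:8][S:1][C@H:4]1c1ccccc1`. The cyanomethyl member takes `N#CC/[N:2]=[CH:4]/c1ccccc1` as its partner for the same `[CH:3]#[N+:8][S-:1]`. I read the labels. C3-N2 forms. S1-C4 forms. N2-C4 drops to a single bond, and C3-N8 drops from a triple to a double bond. The product `FC(F)(F)[N:2]1[CH:3]=[N:8][S:1][C@H:4]1c1ccccc1` holds a five-membered ring. The varied group stands directly on N2, an atom that takes a new bond.

I have three questions. How high is each barrier? Where does each step end? What happens at N2 and at S1 at each transition state?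

I need an energy scale now: energies are given in electronic energy at ωB97M-V/def2-TZVP//B3LYP-D3(BJ)/def2-SVP in the gas phase, unless something else is named, and a barrier is counted from the separated molecules. In the calculation, from the trifluoromethyl member to the cyanomethyl member the barrier in electronic energy above the separated molecules at ωB97M-V/def2-TZVP//B3LYP-D3(BJ)/def2-SVP in the gas phase goes down by 2.7 kcal/mol, from 5.1 kcal/mol to 2.4 kcal/mol. I set a second pair of barriers beside it: the barrier in electronic energy above the separated molecules at B3LYP-D3(BJ)/def2-SVP in the gas phase for the cyanomethyl member, -2.2 kcal/mol, is lower than that for the trifluoromethyl member, 0.4 kcal/mol. Now the end of the step: the reaction energy in electronic energy between the separate, relaxed molecules of the two sides at ωB97M-V/def2-TZVP//B3LYP-D3(BJ)/def2-SVP in the gas phase for the trifluoromethyl member, -44.3 kcal/mol, is higher than that for the cyanomethyl member, -46.1 kcal/mol.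

I move to the transition states and fix my terms: the bond orders are of Wiberg's kind, in the IAO basis and the charges are IAO charges, at B3LYP-D3(BJ)/def2-SVP. For both members, the transition state is early in both members. I start with C3-N2, the new bond on the atom that carries the group. I set S1-C4 beside it. At the transition state of the trifluoromethyl member, C3-N2 and S1-C4 are about equally far along. How evenly do the bonds change in each member? The synchronicity at the transition state of the cyanomethyl member, 0.76, is smaller than that at the transition state of the trifluoromethyl member, 0.92. I check the shared ground next: the two members are about the same in the mean share of their change in bond order that the two forming bonds have made, the charge on C3 and the charge on C4, all at the transition state.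

I go to N2, the atom with the group: the charge on N2 at the transition state of the trifluoromethyl member, -0.32 e, is more negative than that at the transition state of the cyanomethyl member, -0.25 e. Then S1, at the other new bond: the charge on S1 at the transition state of the cyanomethyl member, -0.07 e, is more negative than that at the transition state of the trifluoromethyl member, 0.00 e. Does the barrier go along with the charge on S1 here?

In this pair the lower barrier in electronic energy above the separated molecules at ωB97M-V/def2-TZVP//B3LYP-D3(BJ)/def2-SVP in the gas phase goes with the more negative charge on S1 at the transition state.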